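`Fc1ccccc1[C:5]1=[C:7](C(F)(F)F)[CH2:3][C:9](=[O:2])[CH2:1]1`

What exactly happens to this cyclic ketone when it gives up carbon monoxide, bond by bond, and how high is the barrier?

Start with the groups as drawn. C5 bears a phenyl group with a fluorine on the ring carbon next to the point of attachment, C7 bears a trifluoromethyl group, and C1 and C3 are methylene carbons on either side of the carbonyl carbon C9, which carries O2. Here is the whole reaction: `Fc1ccccc1[C:5]1=[C:7](C(F)(F)F)[CH2:3][C:9](=[O:2])[CH2:1]1>>[O+:2]#[C-:9].Fc1ccccc1[C:5](=[CH2:1])[C:7](C(F)(F)F)=[CH2:3]`.

The step drawn here, read from left to right, is a cheletropic loss of carbon monoxide from a cyclic ketone to a diene.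

The reactant, `[O:2]=[C:9]1[CH2:1][C:5](c2ccccc2F)=[C:7](C(F)(F)F)[CH2:3]1`, is a five-membered ring made of C9, C1, C5, C7 and C3, and it holds one carbon-carbon double bond, C5-C7. C1 links C5 to C9, and C3 links C7 to C9. Two bonds break, C1-C9 and C3-C9, and these are the two bonds that hold C9 in the ring. No hydrogen moves in this step, and the carbon-fluorine bonds and the bonds of the aromatic substituent stay as drawn.

C9 departs with O2 as `[C-:9]#[O+:2]`, where C9-O2, a double bond in the ketone, rises to a triple bond. This small molecule is drawn with formal charges, plus on O2 and minus on C9. The other product is the open chain `[CH2:1]=[C:5]([C:7](=[CH2:3])C(F)(F)F)c1ccccc1F`. C1-C5 rises to a double bond, C7-C3 rises to a double bond, and C5-C7 drops to a single bond. C1 and C3 are now terminal methylene carbons, each with its two hydrogens, while C5 and C7 are the inner carbons of the diene, with the fluorophenyl group on C5 and the trifluoromethyl group on C7.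

Both barriers count from the reactant at its lowest located minimum, at B3LYP-D3(BJ)/def2-SVP in the gas phase, with geometries and harmonic frequencies of that level; in this class one molecule passes through the saddle point.

Vibrations keep half a quantum each even at absolute zero: the zero-point energy; its change on the way to the saddle point goes into the barrier.

A correction of -2.4 kcal/mol leads from 55.6 kcal/mol in electronic energy to 53.2 kcal/mol with zero-point energy.

Over 383 counted reactions of the class: a median of -2.5 kcal/mol, -2.8 kcal/mol to -2.3 kcal/mol for four in five.

Among these reactions a correction of -2.5 kcal/mol brought the electronic barrier to the one with zero-point energy, within a margin of 0.3 kcal/mol, in at least four cases in five.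

Here: 53.1 kcal/mol with the median correction, 53.2 kcal/mol by the calculation: 0.1 kcal/mol apart, inside the margin.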